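`C[B:7](C)[CH2:5][C:6](c1cccc(F)c1)=[O:3]`

Two methyl groups and the methylene carbon C5 sit on boron B7 in the reactant `C[B:7](C)[CH2:5][C:6](c1cccc(F)c1)=[O:3]`, and C5 is bonded in turn to the carbonyl carbon C6, which bears the oxygen O3 and a phenyl ring with a fluorine atom meta to C6. The product is `C[B:7](C)[O:3][C:6](c1cccc(F)c1)=[CH2:5]`. As drawn, from left to right, this step is a 1,3-shift of boron from carbon to oxygen in an alpha-boryl ketone. Reactant and product are isomers, one neutral molecule on each side, with no formal charge on any atom as drawn. In the reactant, boron has three carbon neighbours, C5 has boron, C6 and two hydrogens, and O3 has C6 as its one neighbour. Four bonds change, all among the four atoms B7, C5, C6 and O3: one forms, one breaks, and two change their order. The B7-C5 bond breaks, and the new B7-O3 bond forms. B7 now bears O3 in place of C5, still with its two methyl groups, and O3 links boron to C6. C5-C6 rises to a double bond, which leaves C5 as a terminal methylene carbon with both of its hydrogens. C6-O3 drops to a single bond, and C6 keeps the fluorophenyl ring. The ring and its fluorine stand outside the change: every bond of the ring, the carbon-fluorine bond and the two boron-methyl bonds stand the same on both sides. B3LYP-D3(BJ)/def2-SVP, gas phase, for energies, geometries and harmonic frequencies alike; in this class one molecule passes through the saddle point, and both barriers count from the reactant at its lowest located minimum. Zero-point energy is what a molecule's vibrations keep at absolute zero; a barrier takes in its change from starting point to saddle point. The barrier goes from 9.6 kcal/mol in electronic energy to 9.5 kcal/mol with zero-point energy: by -0.1 kcal/mol. Over 59 counted reactions of the class: a median of -0.8 kcal/mol, -2.0 kcal/mol to -0.1 kcal/mol for four in five. For a further reaction of the class: its electronic barrier less 0.8 kcal/mol, margin 1.2 kcal/mol: enough in at least four of five counted reactions. Here: 9.6 kcal/mol less 0.8 kcal/mol leaves 8.8 kcal/mol, against 9.5 kcal/mol computed: 0.7 kcal/mol apart, inside the margin.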